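What happens to the four-membered ring in this molecule, and how high is the climb?

Let us begin at the reactant end of the path, with the molecule on the left of the reaction as drawn: `CO[C@H:9]1[C:1](=O)[CH:7]=[C:5]1OC(C)(C)C>>CO/[CH:9]=[C:5](\OC(C)(C)C)[CH:7]=[C:1]=O`. As drawn, from left to right, this step is an electrocyclic ring opening of a cyclobutenone to a vinylketene.

Take the left side slowly and read it atom by atom. The reactant is drawn with a four-membered ring. Going round that ring we meet C9, C1, C7 and C5, and C5 is bonded back to C9. C9 carries a methoxy group and one hydrogen, and it is a stereocentre as drawn. C1 is the carbonyl carbon. C7 bears one hydrogen and is doubly bonded to C5, and C5 carries the tert-butoxy group.

Now the right side. The ring is gone, and the same atoms form an open chain. Reading along it, C9 still carries the methoxy group and is doubly bonded to C5. C5 still carries the tert-butoxy group and is singly bonded to C7. C7 is doubly bonded to C1, and C1 keeps its oxygen.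

Laying the two sides next to each other tells us which bonds have to change. C1-C9 breaks. C5-C9 rises to a double bond. C7-C5 drops to a single bond. C1-C7 rises to a double bond. Every bond of the ring is on this list.

That is as far as the structures take us, and some questions remain open. Where on the path does the transition state lie? How far has C1-C9 come by then? How high is the top of the climb? Does the path pause anywhere on the way?

To answer these we need two conventions. Energies are given in electronic energy at B3LYP-D3(BJ)/def2-SVP in the gas phase, unless something else is named, and a barrier is counted from the minimum at the reactant end of the path. The charges are IAO charges and the bond orders are of Wiberg's kind, in the IAO basis.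

Keep your eye on C1-C9, the bond that breaks. At each stop on the path, look at its length and its bond order. At the opening stop, 3% into the stretch of the path in which the bonds change, the electronic energy at B3LYP-D3(BJ)/def2-SVP in the gas phase stands at 7.8 kcal/mol above the minimum at the reactant end of the path; C1-C9 is 1.65 Å long (bond order 0.82).

Now look for the top of the climb. The transition state comes at 53% of the stretch of the path in which the bonds change. Judged by how far the bond changes have come, the transition state is late. For the bond that breaks, C1-C9 reaches half of its change at 48% of the stretch of the path in which the bonds change. As for the height of the top, the calculation gives a barrier in electronic energy above the minimum at the reactant end of the path at B3LYP-D3(BJ)/def2-SVP in the gas phase that comes to 21.7 kcal/mol. Right beside that figure belongs a barrier in electronic energy above the minimum at the reactant end of the path at ωB97M-V/def2-TZVP//B3LYP-D3(BJ)/def2-SVP in the gas phase that comes to 26.9 kcal/mol.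

And the question about a pause? The path has a single stage.

Then go over the top and look at C1-C9 again, with its length and its bond order side by side. 99% into the stretch of the path in which the bonds change, the electronic energy at B3LYP-D3(BJ)/def2-SVP in the gas phase stands at 13.5 kcal/mol above the minimum at the reactant end of the path; C1-C9 is 2.62 Å long (bond order 0.08). The point at 99% of that stretch is not the path's end: its energy stands 8.1 kcal/mol above the minimum at the product end of the path. The calculation finds a reaction energy of 5.4 kcal/mol in electronic energy between the minima at the two ends of the path at B3LYP-D3(BJ)/def2-SVP in the gas phase.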